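On seeing `C[C:1]1=[C:9](O)[C:8](=O)[O:3]1`, the forecaster thought of a small ring that would come apart across two opposite bonds. The ring as drawn has four atoms: C1, C9, C8 and O3. C1 carries the methyl group, C9 carries the hydroxyl group, and C8 carries the carbonyl oxygen. To reach the products `C[C:1]#[C:9]O` and `O=[C:8]=[O:3]`, C1-O3 breaks and C8-C9 breaks, and no atom moves to a new neighbour.

The forecaster reasoned that the two breaking bonds would be unequal partners. It thought the ring carbon-oxygen bond should be the weaker and more polarizable of the two. The forecaster argued that the methyl group on C1 could steady positive character as that bond stretches. It mistakenly thought that the hydroxyl group on C9, which in fact donates by resonance to C1, would push electron density toward C8, and so reasoned that the carbon-carbon bond should lengthen only once the carbon-oxygen bond had gone a good way. The forecaster pictured a saddle point where C1-O3 would be stretched much further than C8-C9.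

For the barrier, the forecaster reasoned that breaking two sigma bonds in a four-centre arrangement should be costly. It thought the energy stored in the small ring and the stability of the released gas would bring that cost down. The forecaster judged that the alkyne product would be a high-energy tautomer, so that the step should release only a limited amount of energy. The forecaster concluded that the saddle point should therefore be central along the way.

Now to the optimised structures, starting with the carbon-carbon bond. The ring begins with a C8-C9 distance of 1.50 Å at the reactant end of the path, and the saddle point has a C8-C9 distance of 1.62 Å at the transition state. The forecast of 1.80 Å for C8-C9 is 0.18 Å longer than the calculated value. The carbon-oxygen bond is next. The starting ring shows a C1-O3 distance of 1.46 Å at the reactant end of the path, and at the top of the path the calculation finds a C1-O3 distance of 2.28 Å at the transition state. For this second length, the forecast of 2.05 Å for C1-O3 is 0.23 Å shorter than the calculated value.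

Lengths tell one part; bond orders tell how much bonding is left. A note on definitions: the charges are IAO charges and the bond orders are of Wiberg's kind, in the IAO basis, at B3LYP-D3(BJ)/def2-SVP. In these terms C1-O3 has made 80% of its change in bond order at the transition state, whereas C8-C9 has made 27% of its change in bond order. The other two ring bonds are also on the move, with a bond order of 1.49 for C8-O3 and a bond order of 1.87 for C9-C1. Over both breaking bonds, on average the two breaking bonds stand at 53% of their change in bond order. On the position of the saddle point, the blind forecast that the transition state would be central holds: this is a central transition state.

What remains is the height of the climb. The convention comes beforehand: unless something else is named, an energy here is an electronic energy at M06-2X/def2-TZVP on geometries from B3LYP-D3(BJ)/def2-SVP in the gas phase, and a barrier is counted from the minimum at the reactant end of the path. The reaction as a whole has a reaction energy of -11.0 kcal/mol in electronic energy between the minima at the two ends of the path at M06-2X/def2-TZVP//B3LYP-D3(BJ)/def2-SVP in the gas phase. Two other methods were tried on the same geometries, and keeping the structures of the saddle point and of the minima on both sides as B3LYP-D3(BJ)/def2-SVP gave them, the barrier in electronic energy above the minimum at the reactant end of the path in the gas phase is 32.6 kcal/mol at B3LYP-D3(BJ)/def2-SVP, 38.1 kcal/mol at ωB97M-V/def2-TZVP and 39.9 kcal/mol at M06-2X/def2-TZVP. The blind forecast of 35.0 kcal/mol for the barrier in electronic energy above the minimum at the reactant end of the path at M06-2X/def2-TZVP//B3LYP-D3(BJ)/def2-SVP in the gas phase lies 4.9 kcal/mol under the calculated value.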